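Start with the drawing: `[CH2:6]=[O+:9][O-:5].C1CC1[CH:7]=[CH2:3]>>C1CC1[C@H:7]1[O:5][O:9][CH2:6][CH2:3]1`. The dipole `[CH2:6]=[O+:9][O-:5]` meets the alkene `[CH2:3]=[CH:7]C1CC1`, and the two bonds that form are C6-C3 and O5-C7. The product `[CH2:6]1[CH2:3][C@@H:7](C2CC2)[O:5][O:9]1` is a five-membered ring holding two neighbouring oxygens. On the alkene, C3 is a bare methylene end. C7 bears one hydrogen and the group that changes: a cyclopropyl ring in this member, a pentafluoroethyl group in the other, which starts from `[CH2:3]=[CH:7]C(F)(F)C(F)(F)F`. The varied group stands directly on C7, an atom that gains a bond, while the dipole and C3 stay the same in both reactions.

The forecaster reasoned that this dipole would pair best with an alkene whose empty orbital lay low. It expected the pentafluoroethyl group to lower that orbital substantially. The forecaster judged the help from the cyclopropyl group to be weak. The forecaster concluded that the pentafluoroethyl member would have the lower barrier by a moderate amount.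

The level is ωB97M-V/def2-TZVP//B3LYP-D3(BJ)/def2-SVP in the gas phase and the energies are given in electronic energy, unless something else is named; a barrier is counted from the separated molecules. The blind forecast that the pentafluoroethyl member would have the lower barrier does not hold: the barrier in electronic energy above the separated molecules at ωB97M-V/def2-TZVP//B3LYP-D3(BJ)/def2-SVP in the gas phase for the pentafluoroethyl member, -1.6 kcal/mol, is higher than that for the cyclopropyl member, -4.4 kcal/mol. On the size of the gap, the blind forecast of 2.5 kcal/mol for the gap by which the pentafluoroethyl member would lie below the other, both barriers taken in electronic energy above the separated molecules at ωB97M-V/def2-TZVP//B3LYP-D3(BJ)/def2-SVP in the gas phase, came out 5.3 kcal/mol too large. In the calculation, the barrier in electronic energy above the separated molecules at ωB97M-V/def2-TZVP//B3LYP-D3(BJ)/def2-SVP in the gas phase of the pentafluoroethyl member lies 2.8 kcal/mol above that of the cyclopropyl member. Taken at the level used for the geometries, the barrier in electronic energy above the separated molecules at B3LYP-D3(BJ)/def2-SVP in the gas phase for the pentafluoroethyl member, -6.3 kcal/mol, is higher than that for the cyclopropyl member, -7.4 kcal/mol. Where does the step end? At the ring, the reaction energy in electronic energy between the separate, relaxed molecules of the two sides at ωB97M-V/def2-TZVP//B3LYP-D3(BJ)/def2-SVP in the gas phase for the pentafluoroethyl member, -70.8 kcal/mol, is higher than that for the cyclopropyl member, -72.0 kcal/mol.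

What do the two bonds look like at the transition state? The charges are IAO charges and the bond orders are of Wiberg's kind, in the IAO basis, at B3LYP-D3(BJ)/def2-SVP. The transition state is early in both members. The bond to ask about is O5-C7, on the carbon that carries the group, and then its partner C6-C3. The two members are about the same in the share of its change in bond order that C6-C3 has made, the share of its change in bond order that O5-C7 has made and the charge on C6, all at the transition state. For the fluorinated group taken alone, at the transition state of the pentafluoroethyl member, C6-C3 and O5-C7 are about equally far along.

The differences between the members lie in the charges on the atoms of the alkene and on the oxygen that bonds to it. The carbon that carries the group is the place to begin, and the charge on C7 at the transition state of the pentafluoroethyl member, -0.12 e, is more negative than that at the transition state of the cyclopropyl member, -0.06 e. At the methylene end of the alkene, the charge on C3 at the transition state of the cyclopropyl member, -0.32 e, is more negative than that at the transition state of the pentafluoroethyl member, -0.29 e. O5 is the atom that bonds to C7, and the charge on O5 at the transition state of the pentafluoroethyl member, -0.39 e, is more positive than that at the transition state of the cyclopropyl member, -0.44 e.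

Does the charge on O5 go along with the barrier in this pair?

In this pair the lower barrier in electronic energy above the separated molecules at ωB97M-V/def2-TZVP//B3LYP-D3(BJ)/def2-SVP in the gas phase goes with the more negative charge on O5 at the transition state.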